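Start with what is drawn: `[C-:3]#[O+:9].C[C:5](C)=[C:1](C)[CH3:6]>>C[C:5](C)([C:1](C)=[C:3]=[O:9])[CH3:6]`. On the left stand carbon monoxide and an alkene with four methyl groups on its double bond. C5 carries two of them. C1 carries the other two: an unlabelled methyl and the methyl carbon C6. On the right, C5 holds three methyl groups, C6 among them, and C1 holds its remaining methyl and C3, with C3 doubly bonded to O9. The right-hand molecule is a ketene with a tert-butyl group on C1.

Reading the two sides against each other, C1-C3 forms, C5-C6 forms and C6-C1 breaks. C5-C1 drops to a single bond. C3-O9 is drawn triple on the left and double on the right. So C1 trades the methyl carbon C6 for C3, and C6 ends up on C5. Nothing is lost: every atom on the left is there on the right. Two things are open for anyone planning around this step: where the top of the path lies, and how the three bonds share the work.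

Two conventions for what comes next. Unless something else is named, an energy here is an electronic energy at B3LYP-D3(BJ)/def2-SVP in the gas phase, and a barrier is counted from the complex of the two partners. Also, bond orders are Wiberg bond orders in the IAO basis.

Take the three bonds that form and break: C1-C3, C5-C6 and C6-C1. 51% into the stretch of the path in which the bonds change, the electronic energy at B3LYP-D3(BJ)/def2-SVP in the gas phase stands at 76.3 kcal/mol above the complex of the two partners; C1-C3 is 1.62 Å long (bond order 0.83), C5-C6 is 2.06 Å long (0.23), C6-C1 is 1.64 Å long (0.81).

Where along the path does the transition state lie? The transition state lies at 65% of the stretch of the path in which the bonds change. The climb to it comes out as an 82.5 kcal/mol barrier in electronic energy above the complex of the two partners at B3LYP-D3(BJ)/def2-SVP in the gas phase. Beside that stands an 88.2 kcal/mol barrier in electronic energy above the complex of the two partners at ωB97M-V/def2-TZVP//B3LYP-D3(BJ)/def2-SVP in the gas phase. How far have the three bonds come at that transition state? The three forming and breaking bonds have made 52% of their change in bond order at the transition state, on average: by that measure (under 40% early, over 60% late) it is central; where it lies on the way, in per cent of the stretch, is another measure.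

Now the link that carries the methyl group across. Do C5-C6 and C6-C1 change together or one after the other? Along the path C5-C6 and C6-C1 change together. C5-C6 is half changed at 66% of the stretch of the path in which the bonds change, and C6-C1 is half changed at 68% of that stretch. The new bond at C3 has its own mark: C1-C3 is half changed at 53% of that stretch. Along the path the bonds change in one stage.

Now look again at C1-C3, C5-C6 and C6-C1. 97% into the stretch of the path in which the bonds change, the electronic energy at B3LYP-D3(BJ)/def2-SVP in the gas phase stands at 47.1 kcal/mol above the complex of the two partners; C1-C3 is 1.35 Å long (bond order 1.64), C5-C6 is 1.69 Å long (0.91), C6-C1 is 2.07 Å long (0.08). At 97% of that stretch the path is not yet at its end: the energy there lies 50.6 kcal/mol above the minimum at the product end of the path. The calculation gives a reaction energy of -3.5 kcal/mol in electronic energy between the minima at the two ends of the path at B3LYP-D3(BJ)/def2-SVP in the gas phase.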